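`NCC1C[CH:9]1[CH:7]=[O:2]`

Three bonds carry this reaction: C9-H7 forms, while C7-H7 breaks and C9-C7 breaks. The starting molecule `NCC1C[CH:9]1[CH:7]=[O:2]` is a cyclopropane that bears an aminomethyl group on one ring carbon and a formyl group on the neighbouring ring carbon, C9. The formyl carbon C7 holds the hydrogen H7 and the oxygen O2. On the product side stand carbon monoxide, `[O+:2]#[C-:7]`, and the cyclopropane `NCC1C[CH2:9]1`, in which the former H7 now sits on C9 at the place where C7 was attached. The whole event reads `NCC1C[CH:9]1[CH:7]=[O:2]>>[O+:2]#[C-:7].NCC1C[CH2:9]1`. The aminomethyl group and the other two ring carbons appear unchanged on both sides of the equation, so the chemistry is confined to C9, C7, H7 and O2.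

The hydrogen has to pass from C7 to the atom directly bonded to C7. At the transition state the reacting atoms C9, C7 and H7 form a ring of three atoms. The drawn structures leave several things open. How high is the barrier of such a shift? Where on the path does the transition state lie? Do the bonds change in one stage or in several? Which of the bonds has come further at the top of the barrier?

Two conventions are needed to follow the path. For the energies, the level is B3LYP-D3(BJ)/def2-SVP in the gas phase and the energies are given in electronic energy, unless something else is named; a barrier is counted from the minimum at the reactant end of the path. For the bonding, bond orders are Wiberg bond orders in the IAO basis and charges are IAO charges.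

The walk starts near the reactant end, where the quantities to look at are the distance from H7 to C9 and the state of the two bonds at C7. In the calculation, at 4% of the stretch of the path in which the bonds change the electronic energy at B3LYP-D3(BJ)/def2-SVP in the gas phase is 24.7 kcal/mol above the minimum at the reactant end of the path, with C9-H7 at 2.42 Å (bond order 0.02), C7-H7 at 1.12 Å (0.90), C9-C7 at 1.83 Å (0.87).

The next thing to locate is the top of the energy profile. On this path the transition state comes at 35% of the stretch of the path in which the bonds change. The structure there is described as follows: at 35% of the stretch of the path in which the bonds change the electronic energy at B3LYP-D3(BJ)/def2-SVP in the gas phase is 88.4 kcal/mol above the minimum at the reactant end of the path, with C9-H7 at 1.71 Å (bond order 0.08), C7-H7 at 1.10 Å (0.81), C9-C7 at 2.09 Å (0.64). As a verdict on its position, judged by how far the bond changes have come, the transition state is early. The climb to this point is a barrier of 88.4 kcal/mol in electronic energy above the minimum at the reactant end of the path at B3LYP-D3(BJ)/def2-SVP in the gas phase. A single-point energy on the same geometry yields a barrier of 90.3 kcal/mol in electronic energy above the minimum at the reactant end of the path at ωB97M-V/def2-TZVP//B3LYP-D3(BJ)/def2-SVP in the gas phase.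

How do the three bonds stand relative to one another at the saddle point? For the carbon-carbon bond and the new bond to hydrogen, at the transition state, C9-C7 is further along than C9-H7. For the two bonds that C7 gives up, at the transition state, C7-H7 is less advanced than C9-C7.

Beyond the saddle point the hydrogen is the atom to watch, and the place to look is the middle of the stretch, where H7 lies between its two carbon partners. The computed path shows that at 50% of the stretch of the path in which the bonds change the electronic energy at B3LYP-D3(BJ)/def2-SVP in the gas phase is 57.8 kcal/mol above the minimum at the reactant end of the path, with C9-H7 at 1.21 Å (bond order 0.56), C7-H7 at 1.31 Å (0.34), C9-C7 at 2.17 Å (0.32).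

The midpoints of the individual bond changes can be placed on the same scale. For the bond between ring and formyl carbon, C9-C7 is half changed at 42% of the stretch of the path in which the bonds change. For the old bond to hydrogen, C7-H7 is half changed at 47% of that stretch, and for the new one, C9-H7 is half changed at 48% of that stretch.

There remains the question of the overall shape of the process, and here along the path the bonds change in one stage.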